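On seeing `CC(C)[CH2:4][O:2][CH3:9]` and what it is to become, the forecaster thought of the five atoms that must meet. H4 sits on C4 and H9 on C9, and O2 lies between the two carbons. C4-H4 breaks, C9-H9 breaks, and H9-H4 forms. What remains is `CC(C)[CH:4]=[O+:2][CH2-:9]`, drawn with a positive oxygen and a negative methylene carbon, beside `[H][H]`.

How high would the barrier be? The forecaster reasoned that the ylide would be a costly species with only an isopropyl group to support it. It reasoned that two strong bonds from carbon to hydrogen would be given up for one bond between the hydrogens and a weak pi system over the oxygen. The forecaster argued that the addition of hydrogen back to the ylide should have a barrier of its own. That cost was expected to come on top of the price of the product.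

What would the transition state look like? The forecaster concluded that a step so costly should have a transition state like its products. The new bond between the hydrogens was expected to be largely made and only somewhat stretched against its final length.

How long would the breaking bond at C4 be? The forecaster reasoned that the alkyl-bearing C4 should carry positive character more readily than C9. H4 was expected to depart as the hydride-like partner, so that C4-H4 should be strongly stretched.

The saddle point and the energies at ωB97X-D3/def2-TZVP are those of the data set of Grambow, Pattanaik and Green: electronic energies with zero-point energy in the gas phase, each side as the set optimised it, the molecules of a side together as one complex. The set checked that the motion of the imaginary mode fits the bonds that change and reports no path followed down from the saddle point. Bond orders (Wiberg, IAO basis) and IAO charges are ours, at B3LYP-D3(BJ)/def2-SVP on the set's geometries, as is any energy named at that level.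

What does the ring look like at the saddle point? The reacting atoms form a ring of five atoms, and the motion that belongs to it has a single imaginary frequency of 383i cm-1.

Where do the two hydrogens stand with respect to each other? The optimised structure has an H9-H4 distance of 0.80 Å at the transition state, to be set beside an H9-H4 distance of 0.77 Å in the products' complex. On this new bond, the blind forecast of 0.95 Å for H9-H4 at the transition state was 0.15 Å too long, which counts as a hit.

And the bond from C4 to its hydrogen? The calculation finds a C4-H4 distance of 1.10 Å in the reactant and a C4-H4 distance of 2.00 Å at the transition state. The forecast of 1.70 Å for C4-H4 was 0.30 Å too short.

What of the other carbon? There the numbers are a C9-H9 distance of 1.10 Å in the reactant and a C9-H9 distance of 1.93 Å at the transition state. In bond order, the bond order of C9-H9 at the transition state, 0.18, and that of C4-H4, 0.16, are about the same.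

Where does the charge sit on the two hydrogens? For H4 the analysis gives a charge of 0.10 e on H4 in the reactant and a charge of -0.04 e on H4 at the transition state. For H9 it gives a charge of 0.11 e on H9 in the reactant and a charge of -0.01 e on H9 at the transition state.

How far has each bond come? Bond by bond: H9-H4 has made 87% of its change in bond order, C9-H9 has made 88% of its change in bond order, and C4-H4 has made 89% of its change in bond order. The bond between oxygen and C4 takes part as well, as O2-C4 with a bond order of 1.27. As to the position of the saddle point, the blind forecast that the transition state would be late holds: this is a late transition state.

What does the product side cost? The computed result is an 82.2 kcal/mol reaction energy. For the way back there is a reverse barrier of 1.1 kcal/mol above the products' complex.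

How high, then, is the climb? It comes out as a barrier of 83.4 kcal/mol above the reactant. Here the blind forecast of 100.0 kcal/mol for the barrier was 16.6 kcal/mol too high.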